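On the alkyne `CC(C)(c1cccc(Cl)c1)[C:1]#[CH:5]`, C5 is the terminal carbon and bears one hydrogen, while C1 bears a quaternary carbon that carries two methyl groups and a phenyl ring. That ring has a chlorine meta to the quaternary carbon, and the ring stands one atom away from C1. The partner `[F:2][C:7][F:3]` is a single carbon, C7, bonded to two fluorines, F2 and F3, and to nothing else. The reaction as drawn is `[F:2][C:7][F:3].CC(C)(c1cccc(Cl)c1)[C:1]#[CH:5]>>CC(C)(c1cccc(Cl)c1)[C:1]1=[CH:5][C@@:7]1([F:2])[F:3]`.

As drawn, from left to right, this step is an addition of a singlet carbene to an alkyne (a cyclopropene forms).

C7 is the one atom of the carbene that takes on new bonds, and both of them end at the alkyne. Two bonds form, C7-C5 and C7-C1, in the same step as drawn. C1-C5 is drawn triple in the alkyne and double in the product. The new ring in `CC(C)(c1cccc(Cl)c1)[C:1]1=[CH:5][C@@:7]1([F:2])[F:3]` has three members, C1, C5 and C7. In that ring C7 now bears four single bonds, two of them to fluorine, while C1 and C5 share the ring's double bond, with the quaternary carbon on C1 and the hydrogen on C5.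

Both barriers count from the separated molecules, at B3LYP-D3(BJ)/def2-SVP in the gas phase, with geometries and harmonic frequencies of that level; in this class two molecules meet at the saddle point. Zero-point energy is what a molecule's vibrations keep at absolute zero; a barrier takes in its change from starting point to saddle point. This step's barrier: 5.7 kcal/mol in electronic energy, 6.4 kcal/mol with zero-point energy; the correction is +0.7 kcal/mol. 94 steps of the class are counted: their median correction is +0.8 kcal/mol, and four of five run from +0.6 kcal/mol to +0.9 kcal/mol; this step's correction lies inside that range. On a further step of the class add 0.8 kcal/mol to the electronic barrier and keep a margin of 0.2 kcal/mol: that held in at least four of five counted steps. Here: 5.7 kcal/mol plus 0.8 kcal/mol makes 6.5 kcal/mol, against 6.4 kcal/mol computed: 0.1 kcal/mol apart, inside the margin.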